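Let us start with what is on the board. The trifluoromethyl member is `C/[N:3]=[C:4](\C(F)(F)F)[O:9][c:7]1ccccc1` and the propyl member is `CCC/[C:4](=[N:3]\C)[O:9][c:7]1ccccc1`. In both, N3 carries a methyl group, O9 carries a phenyl ring through its carbon C7, and C4 stands between N3 and O9 with a double bond to N3. One thing differs: the group on C4, a trifluoromethyl group in one structure and a propyl group in the other. That group sits directly on C4, a reacting atom that keeps its three neighbours.

Now we draw the step itself, `C/[N:3]=[C:4](\C(F)(F)F)[O:9][c:7]1ccccc1>>C[N:3]([C:4](C(F)(F)F)=[O:9])[c:7]1ccccc1` for the trifluoromethyl member and `CCC/[C:4](=[N:3]\C)[O:9][c:7]1ccccc1>>CCC[C:4]([N:3](C)[c:7]1ccccc1)=[O:9]` for the propyl member. The phenyl ring moves from O9 to N3. C7-N3 forms and C7-O9 breaks. O9-C4 rises to a double bond and C4-N3 drops to a single bond.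

The forecaster reasoned that the nucleophilicity of N3 would decide the barrier. The forecaster reasoned that C7 should be a poor electrophile on a ring with no activating group. A propyl group on C4 should leave the nitrogen lone pair high in energy and available. A trifluoromethyl group should pull electron density through the sigma framework and make N3 a weaker nucleophile. That group might also help O9 to leave, but the forecaster judged that half of the process to matter less than the bond to C7. The forecaster expected the propyl member to have the lower barrier, and it guessed a size for the gap between the two.

What follows is electronic energy at ωB97M-V/def2-TZVP on geometries from B3LYP-D3(BJ)/def2-SVP in the gas phase wherever nothing else is named, with each barrier counted from the reactant at its lowest located minimum. The blind forecast that the propyl member would have the lower barrier holds: the barrier in electronic energy above the reactant at its lowest located minimum at ωB97M-V/def2-TZVP//B3LYP-D3(BJ)/def2-SVP in the gas phase for the trifluoromethyl member, 43.6 kcal/mol, is higher than that for the propyl member, 41.1 kcal/mol. The blind forecast of 4.0 kcal/mol for the gap by which the propyl member would lie below the other, both barriers taken in electronic energy above the reactant at its lowest located minimum at ωB97M-V/def2-TZVP//B3LYP-D3(BJ)/def2-SVP in the gas phase, came out 1.5 kcal/mol too large, which counts as a hit. Read from one member to the other, the barrier in electronic energy above the reactant at its lowest located minimum at ωB97M-V/def2-TZVP//B3LYP-D3(BJ)/def2-SVP in the gas phase of the trifluoromethyl member lies 2.5 kcal/mol above that of the propyl member.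

Now we go to the two transition states and take the bonds one at a time. The bond orders are of Wiberg's kind, in the IAO basis, at B3LYP-D3(BJ)/def2-SVP. The transition state is central in both members.

The varied group stands on C4, and O9 is bonded to C4. The bond to ask about at this point is C7-O9, the one that O9 gives up. The share of its change in bond order that C7-O9 has made at the transition state of the trifluoromethyl member, 49%, is larger than that at the transition state of the propyl member, 42%. C7-O9 and C7-N3 are about equally far along at the transition state of the trifluoromethyl member.

N3 is the other neighbour of C4, and the bond to ask about there is C7-N3, the new bond. The two members are about the same in the mean share of their change in bond order that the two forming and breaking bonds have made and the share of its change in bond order that C7-N3 has made, all at the transition state.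

How evenly do the bonds change across the step? The optimised structures give a synchronicity of 0.97 at the transition state of the trifluoromethyl member, beside a synchronicity of 0.92 at the transition state of the propyl member.

Where does the step end? The calculation arrives at a reaction energy for the trifluoromethyl member of -21.6 kcal/mol in electronic energy between the separate, relaxed molecules of the two sides at ωB97M-V/def2-TZVP//B3LYP-D3(BJ)/def2-SVP in the gas phase. Beside it stands a reaction energy for the propyl member of -20.6 kcal/mol in electronic energy between the separate, relaxed molecules of the two sides at ωB97M-V/def2-TZVP//B3LYP-D3(BJ)/def2-SVP in the gas phase.

One more pair of barriers goes on the board. Here, the barrier in electronic energy above the reactant at its lowest located minimum at B3LYP-D3(BJ)/def2-SVP in the gas phase for the trifluoromethyl member, 43.7 kcal/mol, is higher than that for the propyl member, 40.9 kcal/mol.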